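`CC(=O)c1ccc([Se:2]C)cc1.C[C:9](=[O:4])[O:5][OH:7]`

The selenium atom Se2 of `C[Se:2]c1ccc(C(C)=O)cc1` carries a methyl group and an aryl ring, and that ring bears an acetyl group para to Se2. In `C[C:9](=[O:4])[O:5][OH:7]`, O7 carries H7 and is bonded to O5, while O5 sits on C9, which also bears O4 and a methyl group. The step as drawn is `CC(=O)c1ccc([Se:2]C)cc1.C[C:9](=[O:4])[O:5][OH:7]>>CC(=O)c1ccc([Se@:2](C)=[O:7])cc1.C[C:9]([OH:4])=[O:5]`. The step drawn here, read from left to right, is an oxidation of a selenide to the selenoxide by a peracid. Two bonds form, Se2-O7 and H7-O4, and two break, O7-H7 and O7-O5. In the drawing, C9-O4 drops to a single bond and O5-C9 rises to a double bond.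

How high is the barrier of this step, and which of its possible values is meant when one number is quoted? From which zero is it counted? For the values that open the discussion, the level is ωB97M-V/def2-TZVP//B3LYP-D3(BJ)/def2-SVP in the gas phase, the energies are given in electronic energy and a barrier is counted from the separated molecules, unless something else is named. The saddle point of the step stands at a barrier of 14.8 kcal/mol in electronic energy above the separated molecules at ωB97M-V/def2-TZVP//B3LYP-D3(BJ)/def2-SVP in the gas phase.

The next kind of energy brings a barrier of 14.2 kcal/mol in electronic energy with zero-point energy above the separated molecules at ωB97M-V/def2-TZVP//B3LYP-D3(BJ)/def2-SVP in the gas phase. For the same saddle point the calculation also provides a barrier of 14.5 kcal/mol in enthalpy above the separated molecules at ωB97M-V/def2-TZVP//B3LYP-D3(BJ)/def2-SVP in the gas phase. The free energy of activation is the free energy of the transition state minus that of the starting species, at a given temperature and standard state. The harmonic treatment comes out as a barrier of 24.7 kcal/mol in free energy (harmonic, 1 atm) above the separated molecules at ωB97M-V/def2-TZVP//B3LYP-D3(BJ)/def2-SVP in the gas phase. At the smaller basis, going from electronic energy to free energy (harmonic, 1 atm) at B3LYP-D3(BJ)/def2-SVP in the gas phase raises the barrier, counted from the separated molecules, by 9.9 kcal/mol. The treatment of low modes then brings a barrier of 26.6 kcal/mol in free energy (low modes after Grimme, 1 atm) above the separated molecules at ωB97M-V/def2-TZVP//B3LYP-D3(BJ)/def2-SVP in the gas phase. A change of standard state gives a barrier of 22.8 kcal/mol in free energy (harmonic, 1 M) above the separated molecules at ωB97M-V/def2-TZVP//B3LYP-D3(BJ)/def2-SVP in the gas phase. With the low modes treated as before, the same change gives a barrier of 24.7 kcal/mol in free energy (low modes after Grimme, 1 M) above the separated molecules at ωB97M-V/def2-TZVP//B3LYP-D3(BJ)/def2-SVP in the gas phase.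

From where, then, does the count begin? A second starting point brings a barrier of 22.3 kcal/mol in electronic energy above the complex of the two partners at ωB97M-V/def2-TZVP//B3LYP-D3(BJ)/def2-SVP in the gas phase. The free-energy counterpart is a barrier of 20.8 kcal/mol in free energy (low modes after Grimme, 1 atm) above the complex of the two partners at ωB97M-V/def2-TZVP//B3LYP-D3(BJ)/def2-SVP in the gas phase. The distance between the two zeros can also be stated directly. Counted from the complex of the two partners the barrier in electronic energy at B3LYP-D3(BJ)/def2-SVP in the gas phase is 10.8 kcal/mol higher than counted from the separated molecules. The depth of the complex is no sharp number here: in a double-zeta basis close partners borrow each other's basis functions, and that lowers both the complex and the transition state by a few kcal/mol against the separated molecules.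

The step leads to `CC(=O)c1ccc([Se@](C)=O)cc1` and `CC(=O)O`. The path shows a reaction energy of -31.0 kcal/mol in electronic energy between the minima at the two ends of the path at B3LYP-D3(BJ)/def2-SVP in the gas phase. The step has a reaction energy of -35.1 kcal/mol in electronic energy between the minima at the two ends of the path at ωB97M-V/def2-TZVP//B3LYP-D3(BJ)/def2-SVP in the gas phase.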